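Bonds to make and break, as drawn in `[H]/N=[C:6](/[CH:5]=O)[C:1](O)=[O:3]>>N=[C:6]=[C:1](O)[O:3][CH:5]=O`: C5-O3 has to form and C6-C5 has to break. The steps of its class are taken from two public data sets and computed anew: those in which the same pattern of bonds between the same elements forms, breaks and changes in order.

Reading the reactant: it is a neutral, open-chain carboxylic acid, with every atom drawn without a formal charge. C6 is the hub of the molecule. Three things hang on C6: the imine nitrogen, double-bonded to it and carrying one hydrogen; the formyl carbon C5; and the carboxyl carbon C1. C5 bears its own hydrogen and a carbonyl oxygen. C1 bears a hydroxyl group and the carbonyl oxygen O3. Note the layout: C6 and C1 are bonded to each other, the formyl group stands on one carbon of that pair, and the oxygen that has to take it stands on the other.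

The formyl group has to change hosts: C6-C5 breaks, C5-O3 forms, and C5 keeps its hydrogen and its carbonyl oxygen throughout. Two further bonds change in the same step. C1-C6 rises to a double bond. C1-O3 drops to a single bond. The imine nitrogen with its hydrogen and the hydroxyl group on C1 are bystanders to these changes as drawn. At the saddle point the reacting atoms C1, O3, C5 and C6 form a ring of four atoms.

The product is a ketenimine with a formate ester on C1, and C1 keeps its hydroxyl group beside that ester oxygen.

Geometries from B3LYP-D3(BJ)/def2-SVP; on them electronic energies in the gas phase, barriers from the minimum at the reactant end of the path. This step's barrier reads 64.7 kcal/mol at M06-2X/def2-TZVP and 64.7 kcal/mol at ωB97M-V/def2-TZVP, a move by 0.0 kcal/mol. Eight of ten of the 241 steps of its class computed alike show a move between -1.3 kcal/mol and +0.7 kcal/mol, with a median of -0.4 kcal/mol: this step lies inside that span. The class's median move, -0.4 kcal/mol, is small: what counts on a next step of this class computed alike is the allowance: the barrier at M06-2X/def2-TZVP with the median added came within 1.1 kcal/mol of the barrier at ωB97M-V/def2-TZVP in eight of ten or more of these steps. On this step itself 64.7 kcal/mol with the median added gives 64.3 kcal/mol, 0.4 kcal/mol from the 64.7 kcal/mol at ωB97M-V/def2-TZVP: within that allowance; with nothing added the two barriers lie 0.0 kcal/mol apart; this step is itself among the 241 steps counted.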